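`CC[C@@:6](CC=O)([CH2:9]C)[S@@:7](C)=[O:5]`

Three bonds are at stake here, H9-O5, H9-C9 and C6-S7, and you can read all of them off the drawing: `CC[C@@:6](CC=O)([CH2:9]C)[S@@:7](C)=[O:5]>>CC/[C:6](CC=O)=[CH:9]\C.C[S:7][OH:5]`. H9-O5 has to form, while H9-C9 and C6-S7 have to break. The step drawn here, read from left to right, is a sulfoxide syn elimination.

Look at what is attached to what. C6 carries S7, an ethyl group, a two-carbon arm ending in an aldehyde group, and C9. C9 carries H9 and a methyl group. S7 carries O5 and a methyl group. Where does H9 go? It leaves C9 and ends on O5, and C9-C6 rises to a double bond while S7-O5 drops to a single bond. What comes apart? The two products are `C/C=C(\CC)CC=O` and `C[S:7][OH:5]`, and the methyl group stays on S7 in the second.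

Now to what is open. How high is the barrier? From which point do you count it? And what becomes of the number when the level changes?

Fix the terms before any number: here the level is ωB97M-V/def2-TZVP//B3LYP-D3(BJ)/def2-SVP in the gas phase, energies are told in electronic energy and a barrier is measured from the reactant at its lowest located minimum, save where something else is named. For this saddle point, the calculation gives a barrier of 33.1 kcal/mol at ωB97M-V/def2-TZVP//B3LYP-D3(BJ)/def2-SVP in the gas phase, in electronic energy, above the reactant at its lowest located minimum.

Where else can you start the count? There is one reactant molecule here, and its path has a minimum of its own at the reactant end. That second zero gives a barrier of 32.0 kcal/mol at ωB97M-V/def2-TZVP//B3LYP-D3(BJ)/def2-SVP in the gas phase, in electronic energy, above the minimum at the reactant end of the path.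

Now hold the geometries still and vary the level. What do you get? One set of structures, the saddle point and the minima on both sides as optimised at B3LYP-D3(BJ)/def2-SVP, gives a barrier in electronic energy above the reactant at its lowest located minimum in the gas phase of 20.9 kcal/mol at B3LYP-D3(BJ)/def2-SVP, 24.2 kcal/mol at B3LYP-D3(BJ)/6-31G(d), 26.2 kcal/mol at B3LYP-D3(BJ)/def2-TZVP, 29.6 kcal/mol at M06-2X/6-31G(d) and 33.1 kcal/mol at ωB97M-V/def2-TZVP.

What is each shift against the level that made the geometries? Going from B3LYP-D3(BJ)/def2-SVP to B3LYP-D3(BJ)/6-31G(d)//B3LYP-D3(BJ)/def2-SVP, in electronic energy in the gas phase, raises the barrier, counted from the reactant at its lowest located minimum, by 3.3 kcal/mol. Next, going from B3LYP-D3(BJ)/def2-SVP to B3LYP-D3(BJ)/def2-TZVP//B3LYP-D3(BJ)/def2-SVP, in electronic energy in the gas phase, raises the barrier, counted from the reactant at its lowest located minimum, by 5.3 kcal/mol. Then, going from B3LYP-D3(BJ)/def2-SVP to M06-2X/6-31G(d)//B3LYP-D3(BJ)/def2-SVP, in electronic energy in the gas phase, raises the barrier, counted from the reactant at its lowest located minimum, by 8.7 kcal/mol.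

And where does the step lead? The step has a reaction energy of -1.1 kcal/mol at B3LYP-D3(BJ)/def2-SVP in the gas phase, in electronic energy, between the minima at the two ends of the path. It also has a reaction energy of 7.7 kcal/mol at ωB97M-V/def2-TZVP//B3LYP-D3(BJ)/def2-SVP in the gas phase, in electronic energy, between the minima at the two ends of the path.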